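The drawn structures are the place to begin: `[n:9]1[n:2][c:5]([n:10][n:3][c:1]1-c1ccc(C(NC[C@H](CC(=O)O)/C=C/C)=O)cc1)C.[CH:6]1=[CH:4][C@@H]2C[C@H]1CC2>>C(NC[C@H](CC(O)=O)/C=C/C)(=O)c1ccc(cc1)[C@:1]12[N:3]=[N:10][C@@:5]([C@@H:6]3[C@H:4]2[C@@H]2C[C@H]3CC2)([N:2]=[N:9]1)C`. The left side holds two molecules, the substrate and the norbornene. In the substrate a ring of carbon and nitrogen atoms runs C1, N9, N2, C5, N10, N3 and closes back on C1. C1 carries a benzene ring, and that ring bears an amide at its para position. C5 carries a methyl group. Beyond the amide nitrogen lies a side chain with a carboxylic acid group and a carbon-carbon double bond of its own. The norbornene offers its double bond, C4-C6, and each of these two carbon atoms carries one hydrogen. On the right side C1 is bonded to C4 and C5 is bonded to C6. C1-C4 and C5-C6 are the new bonds, and C4-C6 becomes single. The product shows C1-N9, C1-N3, N2-C5 and C5-N10 as single bonds, with N9-N2 and N10-N3 as double bonds. All four nitrogen atoms stay in the product.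

Read left to right, the step is a cycloaddition of an alkene to a tetrazine, as far as the bicycle that still holds nitrogen.

The forecaster was given the structures, the changing bonds, the method and the questions, and no number. The forecaster reasoned that the tetrazine had a very low-lying empty orbital and that the norbornene double bond was pyramidalised. It judged that the intrinsic demand of the step would be small. The methyl group on C5 should donate slightly and raise the barrier a little. The aryl group on C1 was thought to be mildly withdrawing, but it should lose some conjugation as C1 pyramidalised. The forecaster judged the acid and the side chain too remote to matter much. The forecaster inferred a figure for the barrier from these points.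

For the transition state the forecaster pictured a fairly early structure with both forming bonds long. The forecaster reasoned that the larger aryl group would favour keeping C1 planar and conjugated. It thought that C5 with only its small methyl group could pyramidalise sooner. It expected C5-C6 to be slightly shorter than C1-C4. The forecaster judged that the difference would stay small because the alkene was nearly symmetric.

For the energies, gas-phase electronic energy is meant, counted from the separated molecules. Behind the structures and energies stands OrbMol v2, which is a neural network potential. The potential aims to copy ωB97M-V with def2-TZVPD. Energies and geometries both carry a correction from a small network trained on related steps at the potential's target DFT level. Overall, the step comes out with a -28.9 kcal/mol reaction energy between the isolated, relaxed molecules of both sides. The calculation assigns the addition an 8.4 kcal/mol barrier. The blind forecast of 9.0 kcal/mol for the barrier lies 0.6 kcal/mol over the calculated value. The barrier comes from a single starting conformer.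

The next question concerns the saddle point itself. On the bonds, Wiberg bond orders and charges are from GFN2-xTB. Between the two partners, the substrate has taken up electron density at the saddle point, and the norbornene has given up electron density at the transition state. The two new bonds appear with a C1-C4 bond order of 0.27 in the transition state and a C5-C6 bond order of 0.30. The double bond of the norbornene has a C4-C6 bond order of 1.52. Around C1 the ring shows a C1-N9 bond order of 1.22 and a C1-N3 bond order of 1.25. Around C5 it shows an N2-C5 bond order of 1.22 and a C5-N10 bond order of 1.25. The two nitrogen-nitrogen bonds come out with an N9-N2 bond order of 1.55 and an N10-N3 bond order of 1.51.

The distances remain. The product has a C1-C4 length of 1.56 Å at the product end and a C5-C6 distance of 1.55 Å at the path's end. C5-C6 at the transition state, 2.15 Å, is shorter than C1-C4, 2.19 Å. The blind guess of 2.20 Å for C5-C6 at the saddle point is 0.05 Å longer than the calculated value. The forecast of 2.27 Å for C1-C4 is 0.08 Å longer than the calculated value.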